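`[H]/N=[C:2](\[CH:9]=C)[CH:8](O)[CH:7]=O`

Four atoms carry everything here: C2, C8, C7 and C9, and at the saddle point they form a ring of four. Let me read the starting structure, `[H]/N=[C:2](\[CH:9]=C)[CH:8](O)[CH:7]=O`. C2 is the imine carbon. It holds the vinyl group through C9 and the carbinol carbon C8. C8 bears the hydroxyl group and the formyl carbon C7. That gives a chain C9, C2, C8, C7, with C9 and C7 as its unjoined ends.

Now the products, `N=[C:2]=[CH:8]O` and `C=[CH:9][CH:7]=O`. In the second one C9 sits directly on C7. C7-C9 forms. In exchange, C8-C7 breaks and C2-C9 breaks. I count one new bond and two broken ones. What remains between C8 and C2? C8-C2 rises to a double bond, and the nitrogen stays doubly bonded to C2, giving a cumulated fragment with the hydroxyl group on C8. The vinyl group and the formyl group leave as one molecule. I commit to that: the whole of `[H]/N=[C:2](\[CH:9]=C)[CH:8](O)[CH:7]=O>>N=[C:2]=[CH:8]O.C=[CH:9][CH:7]=O` is a swap of partners around those four atoms.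

The structures of the saddle point and of the two minima beside it were optimised at B3LYP-D3(BJ)/def2-SVP in the gas phase. The remaining levels are single points on those structures.

What is open? How high is the barrier at the level of the geometry? What does the reaction energy come to there? And what does each of the remaining levels make of the same saddle point?

A convention before any energy: energies are given in electronic energy at B3LYP-D3(BJ)/def2-SVP in the gas phase, unless something else is named, and a barrier is counted from the minimum at the reactant end of the path.

I start with the climb at the geometry's own level, where the calculation finds a barrier of 74.3 kcal/mol in electronic energy above the minimum at the reactant end of the path at B3LYP-D3(BJ)/def2-SVP in the gas phase. For the two ends of the path I note a reaction energy in electronic energy between the minima at the two ends of the path at B3LYP-D3(BJ)/def2-SVP in the gas phase that comes to 28.7 kcal/mol.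

Next I leave the dispersion term out and keep the basis set. The single points yield a barrier of 74.6 kcal/mol in electronic energy above the minimum at the reactant end of the path at B3LYP/def2-SVP//B3LYP-D3(BJ)/def2-SVP in the gas phase. Against the starting level, going from B3LYP-D3(BJ)/def2-SVP to B3LYP/def2-SVP//B3LYP-D3(BJ)/def2-SVP, in electronic energy in the gas phase, moves the barrier, counted from the minimum at the reactant end of the path, by 0.3 kcal/mol, which counts as about the same. The ends of the path show a reaction energy in electronic energy between the minima at the two ends of the path at B3LYP/def2-SVP//B3LYP-D3(BJ)/def2-SVP in the gas phase that comes to 28.6 kcal/mol.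

Now a level with another basis set. Here I get a barrier of 77.8 kcal/mol in electronic energy above the minimum at the reactant end of the path at M06-2X/def2-TZVP//B3LYP-D3(BJ)/def2-SVP in the gas phase. As for the shift, going from B3LYP-D3(BJ)/def2-SVP to M06-2X/def2-TZVP//B3LYP-D3(BJ)/def2-SVP, in electronic energy in the gas phase, raises the barrier, counted from the minimum at the reactant end of the path, by 3.5 kcal/mol. Alongside it stands a reaction energy in electronic energy between the minima at the two ends of the path at M06-2X/def2-TZVP//B3LYP-D3(BJ)/def2-SVP in the gas phase that comes to 30.7 kcal/mol.

One level is left. It comes with a barrier of 77.7 kcal/mol in electronic energy above the minimum at the reactant end of the path at ωB97M-V/def2-TZVP//B3LYP-D3(BJ)/def2-SVP in the gas phase. Between the end minima there is a reaction energy in electronic energy between the minima at the two ends of the path at ωB97M-V/def2-TZVP//B3LYP-D3(BJ)/def2-SVP in the gas phase that comes to 32.5 kcal/mol. And for the shift, going from B3LYP-D3(BJ)/def2-SVP to ωB97M-V/def2-TZVP//B3LYP-D3(BJ)/def2-SVP, in electronic energy in the gas phase, raises the barrier, counted from the minimum at the reactant end of the path, by 3.5 kcal/mol.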